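`COC(=O)[C:8]1=[C:7](C(C)(C)C)[CH2:3][N:4]=[N:6][CH2:1]1`

A tert-butyl group sits on C7 and a methyl ester group on C8, and these two ring carbons stand next to the methylene carbons C3 and C1, which are bonded to nitrogen: `COC(=O)[C:8]1=[C:7](C(C)(C)C)[CH2:3][N:4]=[N:6][CH2:1]1>>COC(=O)[C:8]([C:7](C(C)(C)C)=[CH2:3])=[CH2:1].[N:4]#[N:6]`. The step drawn here, read from left to right, is a retro-Diels-Alder loss of dinitrogen from a 3,6-dihydropyridazine to a diene.

The starting material is one ring of six atoms, with a nitrogen-nitrogen double bond and a carbon-carbon double bond in it. C3 is bonded to N4 and to C7, and C1 to N6 and to C8; N4 and N6 share the first of those double bonds, and C7 and C8 the second. Neither nitrogen carries a substituent, and C3 and C1 each carry two hydrogens. The right-hand side has two separate molecules. One is dinitrogen, made of N4 and N6. The other is an open-chain diene, with C3 and C1 as its two methylene ends and C7 and C8 as its inner carbons. The bonds C3-N4 and C1-N6 break, and no pair of atoms that stands apart on the left is bonded on the right. C3-C7 rises to a double bond, and C8-C1 rises to a double bond. C7-C8 drops to a single bond. N6-N4 rises to a triple bond.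

Only the level of the energy changes: the geometries are those of B3LYP-D3(BJ)/def2-SVP; the comparison is of electronic energies in the gas phase; a reaction energy is the difference between the separate, relaxed molecules of the two sides. This step's reaction energy reads -32.7 kcal/mol at B3LYP/def2-SVP and -29.2 kcal/mol at B3LYP-D3(BJ)/def2-SVP, a shift of +3.5 kcal/mol. In this class, with 345 steps counted, the median shift is +3.9 kcal/mol and eight of ten fall between +3.3 kcal/mol and +5.6 kcal/mol; among those counted, this step lies inside that span. Given a further step of the class, the reaction energy at B3LYP-D3(BJ)/def2-SVP is estimated as the one at B3LYP/def2-SVP plus 3.9 kcal/mol, allowing 1.7 kcal/mol, as far as that span reaches from the median; that margin is on the change of level alone. Worked on this step, -32.7 kcal/mol plus 3.9 kcal/mol makes -28.8 kcal/mol, against -29.2 kcal/mol at B3LYP-D3(BJ)/def2-SVP; 0.4 kcal/mol apart, inside the margin. B3LYP-D3(BJ)/def2-SVP puts this step's reaction energy too high: on the same geometries ωB97M-V/def2-TZVP gives -36.5 kcal/mol.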